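The bonds to be made and broken in `Clc1ccc([C@H:7]2[CH:2]=[CH:3][CH2:9]2)cc1>>Clc1ccc(/[CH:7]=[CH:2]/[CH:3]=[CH2:9])cc1` all lie among four carbons: C7, C2, C3 and C9. The left-hand structure is a cyclobutene with a para-chlorophenyl group as its one substituent. Its carbocycle has four members, and its double bond stands opposite the single bond between the two saturated ring carbons that sit side by side. The right-hand structure is an open-chain diene with the same aryl group at one end and an unsubstituted methylene at the other. The step drawn here, read from left to right, is an electrocyclic ring opening of a cyclobutene.

In the reactant, C7 is joined to C2 and to C9, C2 is joined to C3 by the double bond, and C3 is joined to C9, which closes the ring. C7-C9 breaks, and it is the one link of the carbon skeleton that is lost. No bond forms between carbons that were unconnected in the reactant. The other three changes concern bonds that already exist. C2-C3 drops to a single bond, C7-C2 rises to a double bond, and C3-C9 rises to a double bond. The four carbons then make an open chain running C7, C2, C3, C9, with a double bond at each outer link and a single bond in the middle.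

The groups on these atoms are few. C7 bears one hydrogen and the para-chlorophenyl group, in the reactant and in the product alike, and it is the one stereocentre of the reactant. The product has no stereocentre. C2 and C3 each bear one hydrogen on both sides of the arrow, and neither carries a substituent. C9 is a methylene group on both sides, with two hydrogens. The aryl group is therefore the only group other than hydrogen on the four carbons: it sits on C7 and stands next to C2 and C9 in the reactant, and next to C2 alone in the product. Its chlorine lies on the benzene carbon opposite the one attached to C7. In the product, the double bond between C7 and C2 is drawn trans, with the aryl group and C3 on opposite sides. The benzene ring and its chlorine keep their connections throughout.

Energies are electronic, at B3LYP-D3(BJ)/def2-SVP in the gas phase, counted from the minimum at the reactant end of the path; how far a bond has come means the share made of its change in Wiberg bond order between the path's two ends. The barrier comes to 27.3 kcal/mol, the reaction energy to -13.6 kcal/mol. The saddle point has C7-C9 at 2.15 Å (bond order 0.57). The breaking bond has come 45% of its way at the saddle point; the 210 steps of its class computed alike show a median of 45%, eight of ten between 41% and 49%: this step lies inside that span. Cut in two at their median reaction energy, -9.5 kcal/mol, these steps part so: the more downhill half has its saddle points at a median of 46%, the other half at 43%: 3 points apart, the more downhill half the further along, but step by step no tie bears it out (a correlation of +0.08 between reaction energy and progress): in this class the two halves do not part clearly; this step is of the more downhill half. From class to class: of the 87 classes computed alike, the third whose median reaction energies are the most downhill (-107.9 kcal/mol to -31.5 kcal/mol) has its classes' saddle points at a median of 27%, the middle third 39%, the third at the uphill end (-9.5 kcal/mol to +39.7 kcal/mol) 51%; this step's class, at -9.5 kcal/mol, is of the last third; for related steps textbooks know this direction, the more downhill the earlier the saddle point, as the Hammond postulate; inside this step's own class, as said, the halves do not show it. A next step of this step's class has 4 points to allow for around the class's median: eight of ten or more of its steps keep within that.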